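`[CH:1]#[N+:8][CH2-:6].CC(=O)c1ccc([C:4]#[C:3]C)cc1`

The bonds to make are C1-C4 and C6-C3, in `[CH:1]#[N+:8][CH2-:6].CC(=O)c1ccc([C:4]#[C:3]C)cc1>>CC(=O)c1ccc([C:4]2=[C:3](C)[CH2:6][N:8]=[CH:1]2)cc1`; the drawing shows none that breaks outright. As drawn, from left to right, this step is a 1,3-dipolar cycloaddition of a nitrile ylide to an alkyne. The dipole is a chain of three heavy atoms. C1 is its terminal carbon: it bears one hydrogen and has a triple bond to N8. N8 carries the formal plus charge and has no hydrogen. A single bond joins it to C6, a methylene carbon with the formal minus charge. The other partner is a benzene ring with two groups para to each other: an acetyl group and a propynyl chain. C4 is the alkyne carbon attached straight to the ring, and C3 is the alkyne carbon that bears a methyl group. C4-C3 is a triple bond here. New in the product is a five-membered ring of C4, C3, C6, N8 and C1, with the formal charges gone. C4-C3 is a double bond in that ring, with the aryl group on C4 and the methyl group on C3. C6 is now a ring methylene between C3 and N8, and N8 has a double bond to C1, which bears its one hydrogen. Counted from the complex of the two partners: electronic energies, gas phase, geometries from B3LYP-D3(BJ)/def2-SVP throughout. +0.2 kcal/mol: by so much this step's barrier moves from B3LYP/def2-SVP, 15.2 kcal/mol, to B3LYP-D3(BJ)/def2-SVP, 15.4 kcal/mol. For that change the class's median is -1.7 kcal/mol over 42 steps computed alike; eight of ten lie between -2.8 kcal/mol and -0.5 kcal/mol; this step lies over the upper end of that span. To estimate the barrier at B3LYP-D3(BJ)/def2-SVP of a next step computed alike, take its barrier at B3LYP/def2-SVP, add the median of the class and keep 1.2 kcal/mol as allowance; eight of ten or more of the counted steps lay inside. If nothing is added, this step's barrier at B3LYP/def2-SVP is 0.2 kcal/mol off the one at B3LYP-D3(BJ)/def2-SVP; the class's median added gives a sum of 13.5 kcal/mol, 1.9 kcal/mol away: outside the allowance; on this step the median added makes the miss larger, not smaller. The 42 steps counted include this step.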